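`C[C:5]#[N:4].C=N[CH:2]=O`

The one change is the group on C2. In `C=N[CH:2]=O`, the methylideneamino member, C2 is bonded to the nitrogen of a carbon-nitrogen double bond. In `[H]/N=C/[CH:2]=O`, the iminomethyl (trans) member, that double bond is turned round and C2 is bonded to its carbon. The other reactant is `C[C:5]#[N:4]` in both.

Where does the varied group sit relative to the reacting atoms? It stands on C2 itself. C2 gives up H2 and takes on N4: C2-H2 breaks, C2-N4 forms, and C5-H2 forms. The reaction of the methylideneamino member is `C[C:5]#[N:4].C=N[CH:2]=O>>C=N[C:2](=O)/[N:4]=[CH:5]/C`. At the saddle point the reacting atoms form a ring of four atoms in both members.

How high is the barrier in each member? On the convention: what follows is electronic energy at B3LYP-D3/TZVP in the gas phase wherever nothing else is named, with each barrier counted from the separate reactants, each as the data set optimised it on its own. The energies are the RGD1 data set's own, at B3LYP-D3/TZVP; the set assigned each saddle point to its reaction with a trained classifier and reports no path followed from any of them at a DFT level; bond orders and charges are ours, at B3LYP-D3(BJ)/def2-SVP on the data set's geometries. For the two barriers, going from the methylideneamino member to the iminomethyl (trans) member lowers the barrier in electronic energy at B3LYP-D3/TZVP in the gas phase (above the separate reactants, each as the data set optimised it on its own) by 10.9 kcal/mol, from 72.1 kcal/mol to 61.2 kcal/mol.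

Where does the step come out in energy? In the calculation, the reaction energy in electronic energy at B3LYP-D3/TZVP in the gas phase (between the molecules of the two sides, each as the data set optimised it on its own) for the iminomethyl (trans) member, -12.3 kcal/mol, is lower than that for the methylideneamino member, -9.0 kcal/mol.

How far have the bonds at C2 changed at the saddle point? On the quantities used: bond orders are Wiberg bond orders in the IAO basis and charges are IAO charges, at B3LYP-D3(BJ)/def2-SVP on the data set's geometries. For the pair of bonds at C2, C2-H2 is further along than C2-N4 at the transition state of the methylideneamino member, and at the transition state of the iminomethyl (trans) member, C2-H2 is further along than C2-N4. Setting the members side by side, the two members are about the same in the share of its change in bond order that C5-H2 has made, the share of its change in bond order that C2-N4 has made and the share of its change in bond order that C2-H2 has made, all at the transition state. On position, the transition state is central in both members.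

What charge sits on C2, the atom that bears the varied group? The computed charges say that the charge on C2 at the transition state of the iminomethyl (trans) member, 0.36 e, is more negative than that at the transition state of the methylideneamino member, 0.47 e.

What of the hydrogen held between C2 and C5? Here the charge on H2 at the transition state of the iminomethyl (trans) member, 0.06 e, is more positive than that at the transition state of the methylideneamino member, 0.01 e. On the carbon that receives it the calculation finds 0.15 e on C5 at the transition state of the methylideneamino member and 0.17 e on C5 at the transition state of the iminomethyl (trans) member.

What of N4, the atom that binds to C2? For this atom, the charge on N4 at the transition state of the methylideneamino member, -0.38 e, is more negative than that at the transition state of the iminomethyl (trans) member, -0.32 e.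

Does the charge on N4 go along with the barrier in this pair? In this pair the lower barrier in electronic energy at B3LYP-D3/TZVP in the gas phase goes with the less negative charge on N4 at the transition state.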